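Let us begin with what the forecaster could see: the two structures on our board and the bonds that change, and it could see no number of the calculation. We write the step out in full: `Fc1cccc([N+:2]#[C-:6])c1.Cl[c:4]1[n:10][n:11][c:8](Cl)[n:3][n:1]1>>Fc1cccc([N:2]=[C:6]2[C@@:4]3(Cl)[N:10]=[N:11][C@:8]2(Cl)[N:3]=[N:1]3)c1`. As drawn, from left to right, this step is a [4+1] cycloaddition of an isocyanide to a 1,2,4,5-tetrazine. Two names will serve us from here on: partner A is `[C-:6]#[N+:2]c1cccc(F)c1`, which bears N2 and C6, and partner B is `Cl[c:4]1[n:10][n:11][c:8](Cl)[n:3][n:1]1`, which bears N1, N3, C4, C8, N10 and N11.

What can we read off the drawing? C6 is the terminal carbon of the isocyanide, and N2 carries the fluorine-bearing aryl ring. C4 and C8 each carry a chlorine atom and sit opposite each other in the six-membered ring. Two bonds form, C6-C4 and C6-C8. In the drawn product C6 bridges C4 and C8, and N2 stays joined to C6 by a double bond.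

Now let us follow the forecaster. The forecaster reasoned that the two chlorine atoms and the four ring nitrogens would make the ring carbons good acceptors for the isocyanide lone pair. It concluded that the barrier from the complex should be low. The forecaster pictured a bent approach of the isocyanide to the ring. It expected C6-C4 to be the shorter forming bond at the saddle point, and it expected C6-C8 to be the longer one. Both forming bonds should still be long there. The forecaster judged that the saddle point should sit roughly midway between the reactants and the product.

Before we write any energy on the board, we fix the convention: the level is ωB97M-V/def2-TZVP//B3LYP-D3(BJ)/def2-SVP in the gas phase, the energies are given in electronic energy and a barrier is counted from the complex of the two partners, unless something else is named. What does the path look like as a whole? The path has a single stage. Now for the height of the climb. In the calculation, with the saddle point and the minima on both sides kept as optimised at B3LYP-D3(BJ)/def2-SVP, the barrier in electronic energy above the complex of the two partners in the gas phase comes to 17.8 kcal/mol at B3LYP-D3(BJ)/def2-SVP, 19.3 kcal/mol at B3LYP-D3(BJ)/def2-TZVP, 13.4 kcal/mol at PBE0-D3(BJ)/def2-TZVP, 19.2 kcal/mol at ωB97X-D/6-311+G(d,p) and 20.0 kcal/mol at ωB97M-V/def2-TZVP. The blind forecast of 16.0 kcal/mol for the barrier in electronic energy above the complex of the two partners at ωB97M-V/def2-TZVP//B3LYP-D3(BJ)/def2-SVP in the gas phase was 4.0 kcal/mol too low.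

Let us look at the two ends of the path next, where we find a reaction energy of -1.0 kcal/mol at ωB97M-V/def2-TZVP//B3LYP-D3(BJ)/def2-SVP in the gas phase, in electronic energy, between the minima at the two ends of the path. What does the saddle point cost each partner in shape? The electronic distortion energy of partner B at B3LYP-D3(BJ)/def2-SVP in the gas phase, 30.4 kcal/mol, is larger than that of partner A, 0.4 kcal/mol. Set against that stands an electronic interaction energy of -20.7 kcal/mol between the two distorted partners at the transition state at B3LYP-D3(BJ)/def2-SVP in the gas phase.

Now we can turn to the geometry of the saddle point. The optimised structure has a C6-C4 distance of 1.99 Å at the transition state. The forecast of 2.12 Å for C6-C4 was 0.13 Å too long, which counts as a hit. On the opposite side of the ring, the same structure has a C6-C8 distance of 2.10 Å. The forecast of 2.45 Å for C6-C8 was 0.35 Å too long. For scale, we put beside these a C6-C4 distance of 1.58 Å at the product end of the path and a C6-C8 distance of 1.57 Å.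

How far have the bonds come? We need a measure for that, and here by bond order is meant the Wiberg bond order in the IAO basis, by charge the IAO charge, at B3LYP-D3(BJ)/def2-SVP. The two new bonds show a bond order of 0.40 for C6-C4 at the transition state and a bond order of 0.33 for C6-C8. For the nitrogen-nitrogen bonds of the ring, the same structure gives a bond order of 1.59 for N1-N3 and a bond order of 1.59 for N11-N10.

What about the charge? C6 carries -0.10 e on C6 at the reactant end of the path and 0.09 e on C6 at the transition state. Across the whole pair, partner A has given up 0.24 e of charge at the transition state, and partner B has taken up 0.24 e of charge at the transition state.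

Let us put the bond orders on a common scale. C6-C4 has covered 47% of the way to its product bond order at the transition state, and C6-C8 has covered 39% of the way to its product bond order. On average the two forming bonds stand at 43% of their change in bond order. For the balance of the two bonds the calculation offers a synchronicity of 0.90 at the transition state. Where, then, does the saddle point stand between the two ends of the path? The blind forecast that the transition state would be central holds: the saddle point is central.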